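`[H]/N=[C:8](\C)[N:7](N)C[C:6](O)=[O:2]`

Which bonds have to be made and broken between N7, C6, C8 and O2 in `[H]/N=[C:8](\C)[N:7](N)C[C:6](O)=[O:2]>>[H]/N=[C:8](\C)[O:2][C:6]1(O)C[N:7]1N`?

In this step a carbon-nitrogen bond forms, a carbon-oxygen bond forms, a carbon-nitrogen bond breaks and a carbon-oxygen double bond becomes a single bond; the steps of its class, steps that start from one molecule, taken from two public data sets and computed anew, all share this pattern of bonds between the same elements. Membership goes by the changing bonds and by which of them share an atom, not by what else the molecule bears; the largest member has 9 non-hydrogen atoms.

Start with the reactant, an open chain. N7 bears three single bonds: to C8, to an amino group and to a methylene carbon. That methylene carbon is bonded to C6, the carbon of a carboxylic acid group, and C6 bears a hydroxyl group and the double bond to O2. C8 bears the bond to N7, a methyl group and a double bond to an imine nitrogen that carries one hydrogen.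

Now the changes, one at a time. N7-C6 forms. C8-O2 forms. N7-C8 breaks. C6-O2 drops to a single bond. At the saddle point N7, C6, O2 and C8 form a ring of four atoms.

The product holds a new ring of three atoms: C6, the methylene carbon and N7. N7 bears the two ring carbons and the amino group. C6 bears N7, the methylene carbon, the hydroxyl group and O2. O2 bridges C6 and C8, and C8 bears O2, the methyl group and the imine nitrogen.

One level throughout, B3LYP-D3(BJ)/def2-SVP, gas phase, geometries and harmonic frequencies included; in this class one molecule passes through the saddle point; each barrier is taken from the minimum at the reactant end of the path. To the electronic barrier is added the change in zero-point energy, the energy that a molecule's vibrations keep even at absolute zero. This step's barrier: 87.8 kcal/mol in electronic energy, 85.1 kcal/mol with zero-point energy; the correction is -2.7 kcal/mol. -1.8 kcal/mol is the median correction over 104 of the class's steps, and -3.2 kcal/mol to -0.8 kcal/mol holds four in five of them; the step told here lies inside that range. On a further step of the class take 1.8 kcal/mol off the electronic barrier and keep a margin of 1.4 kcal/mol: that held in at least four of five counted steps. Applied here the rule yields 86.0 kcal/mol, the calculation 85.1 kcal/mol; that leaves 0.9 kcal/mol, which is inside the margin.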